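Start with the groups on and next to the reacting atoms in `C/[N:5]=[C:1](C(F)F)/[CH:8]=[CH:4]\[O:7][SiH:3](C)C>>C[N:5](/[C:1](C(F)F)=[CH:8]\[CH:4]=[O:7])[SiH:3](C)C`.

The step drawn here, read from left to right, is a 1,5-shift of a silyl group from oxygen to nitrogen.

The reactant is an imine and a silyl enol ether in one chain, with N5, C1, C8, C4 and O7 joined in that order. N5 carries a methyl group and is double-bonded to C1. C1 carries a difluoromethyl group and is single-bonded to C8. C8 and C4 each carry one hydrogen and share a double bond. C4 is single-bonded to O7, and O7 carries Si3, which bears one hydrogen and two methyl groups. The silicon changes partner: O7-Si3 breaks and N5-Si3 forms. Along the chain, N5-C1 drops to a single bond, C1-C8 rises to a double bond, C8-C4 drops to a single bond, and C4-O7 rises to a double bond. The product is an enamine carrying an aldehyde at C4, and N5 now bears Si3, its methyl group and C1.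

Counted from the reactant at its lowest located minimum: electronic energies, gas phase, geometries from B3LYP-D3(BJ)/def2-SVP throughout. 3.8 kcal/mol at B3LYP-D3(BJ)/def2-SVP, 4.8 kcal/mol at B3LYP-D3(BJ)/def2-TZVP: this step's barrier moves by +1.0 kcal/mol between the two. The class's own record, 64 steps computed alike: a median move of +1.1 kcal/mol, eight of ten from +0.7 kcal/mol to +3.0 kcal/mol: this step lies inside that span. The class's median move, +1.1 kcal/mol, is smaller than the allowance, so it is the allowance that counts; for a next step of this class computed alike, add the class's median to its barrier at B3LYP-D3(BJ)/def2-SVP and allow 1.9 kcal/mol either way for the barrier at B3LYP-D3(BJ)/def2-TZVP: in the class itself that held for eight of ten or more of the steps. This step's own two misses: 1.0 kcal/mol with nothing added, 0.1 kcal/mol with the median added (4.9 kcal/mol against 4.8 kcal/mol); the second is within the allowance. The 64 steps counted include this step.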